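`C[C:5](C)=[S+:1][O-:8].C[C:3]#[C:2]C(F)(F)F`

How does swapping the trifluoromethyl group on C2 of the alkyne for a 3,5-difluorophenyl group change this ring formation?

Let us start with the drawings and leave the energies for a moment. One partner is `C[C:5](C)=[S+:1][O-:8]` in both reactions. Its C5 carries two methyl groups and a double bond to S1, and S1 carries O8. The other partner is an alkyne, `C[C:3]#[C:2]C(F)(F)F` in one member and `C[C:3]#[C:2]c1cc(F)cc(F)c1` in the other. The triple bond joins C2 and C3. C3 carries a methyl group in both members, and C2 carries the group that varies.

Now follow the atoms into the product. Two bonds form, C5-C2 and O8-C3, and a ring of five atoms closes through C5, S1, O8, C3 and C2. C5-S1 drops to a single bond, and C2-C3 ends as a double bond. The varied group therefore sits directly on an atom that gains a bond, and it is the neighbour of C3, where the other new bond forms.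

That leaves two plain questions to begin with. How high is the barrier in each member, and where does each step end?

Take the barrier, with this convention for the energies: the level is ωB97M-V/def2-TZVP//B3LYP-D3(BJ)/def2-SVP in the gas phase and the energies are given in electronic energy, unless something else is named; a barrier is counted from the complex of the two partners. From the trifluoromethyl member to the 3,5-difluorophenyl member the barrier in electronic energy above the complex of the two partners at ωB97M-V/def2-TZVP//B3LYP-D3(BJ)/def2-SVP in the gas phase goes up by 4.0 kcal/mol, from 26.4 kcal/mol to 30.4 kcal/mol.

Next we can look inside each transition state. Throughout, by bond order is meant the Wiberg bond order in the IAO basis, at B3LYP-D3(BJ)/def2-SVP. The group stands on C2. The bond to ask about at the outset is the one that forms at that atom, C5-C2. How far has it come in each member, and how far have the two new bonds come on average? The two members are about the same in the mean share of their change in bond order that the two forming bonds have made and the share of its change in bond order that C5-C2 has made, all at the transition state.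

Then turn to the neighbouring atom, C3, and its new bond, O8-C3. How far has that one come? The share of its change in bond order that O8-C3 has made at the transition state of the 3,5-difluorophenyl member, 35%, is larger than that at the transition state of the trifluoromethyl member, 29%.

Where do these two structures lie along the path? The transition state is early in both members.

How evenly do C5-C2 and O8-C3 change in each member? The synchronicity at the transition state of the trifluoromethyl member, 0.98, is larger than that at the transition state of the 3,5-difluorophenyl member, 0.87.

Now the end of the path, where each member has its closed ring with the varied group still on C2. The reaction energy in electronic energy between the minima at the two ends of the path at ωB97M-V/def2-TZVP//B3LYP-D3(BJ)/def2-SVP in the gas phase for the trifluoromethyl member, -45.1 kcal/mol, is lower than that for the 3,5-difluorophenyl member, -38.9 kcal/mol.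

One pair of barriers remains, from the method used for the geometries. The first member shows a barrier of 20.4 kcal/mol in electronic energy above the complex of the two partners at B3LYP-D3(BJ)/def2-SVP in the gas phase for the trifluoromethyl member. The second member shows a barrier of 23.2 kcal/mol in electronic energy above the complex of the two partners at B3LYP-D3(BJ)/def2-SVP in the gas phase for the 3,5-difluorophenyl member.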